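`C[CH2:7][OH:6].C1COC(C[CH:5]=[O:4])O1>>C[CH:7]=[O:6].C1COC(C[CH2:5][OH:4])O1`

`C[CH2:7][OH:6].Clc1ccc(C[CH:5]=[O:4])cc1>>C[CH:7]=[O:6].Clc1ccc(C[CH2:5][OH:4])cc1`

The two reactions shown share their class: either one, taken from left to right as drawn, is an uncatalysed transfer of two hydrogens from an alcohol to a carbonyl group.

The 1,3-dioxolan-2-yl member and the 4-chlorophenyl member differ at one place: a five-membered ring with two oxygens in the first stands where the second has a benzene ring with chlorine on the carbon opposite the point of attachment. In the 1,3-dioxolan-2-yl member, the ring is attached through the carbon between its two oxygens. On the left-hand side of each reaction stand ethanol, with O6 on C7, and an aldehyde, with O4 on its carbonyl carbon C5. On the right-hand side stand acetaldehyde and a primary alcohol. The right-hand side has two bonds that the left-hand side lacks, H7-C5 and H6-O4, and the bonds H7-C7 and O6-H6 are gone. C5-O4 drops to a single bond, and C7-O6 rises to a double bond. The changed group is bonded to none of these atoms. One methylene carbon separates it from C5, in the aldehyde on the left-hand side and in the alcohol on the right-hand side alike. On each side, C7 and O6 belong to a separate molecule.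

The reaction energies compared are electronic ones, from the single level B3LYP-D3(BJ)/def2-SVP; one definition serves both members: right-hand side less left-hand side, taken between the separate, relaxed molecules of the two sides; lower means more negative or less positive, and a lower member is named only where the two differ by more than 1.0 kcal/mol; in the solvent model no structure is relaxed again: reactants and products stand as optimised in the gas phase.

In the gas phase the reaction energy of the 1,3-dioxolan-2-yl member is -4.6 kcal/mol and that of the 4-chlorophenyl member -2.9 kcal/mol; the 1,3-dioxolan-2-yl member's reaction energy is the lower of the two, by 1.7 kcal/mol.

The 1,3-dioxolan-2-yl member's reaction energy in a conductor-like polarizable continuum model of acetonitrile amounts to -3.8 kcal/mol, the 4-chlorophenyl member's to -2.5 kcal/mol, so that the 1,3-dioxolan-2-yl member lies 1.3 kcal/mol lower.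

Subtracting the 1,3-dioxolan-2-yl member's reaction energy from the 4-chlorophenyl member's gives the energy of a formal exchange: the 4-chlorophenyl member's reaction forwards, the 1,3-dioxolan-2-yl member's backwards.

As the medium changes, the 1,3-dioxolan-2-yl member's reaction energy shifts by +0.8 kcal/mol, the 4-chlorophenyl member's by +0.4 kcal/mol; with its sign, the difference is +1.7 kcal/mol before and +1.3 kcal/mol after the change, 0.4 kcal/mol apart.

For 242 pairs from 215 reactions of the class, one reaction energy shifts by 0.8 kcal/mol and a pair's difference by 0.5 kcal/mol (median sizes); in eight pairs out of ten the difference changes by 1.1 kcal/mol at most; a lower member can be named in the gas phase in 153 pairs: in the conductor-like model of acetonitrile the same member is lower in 143, the other in none, and the call is too close in 10; that count includes this pair.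

For one more pair from the class, take the difference as it stands in the gas phase and use that value in the conductor-like model of acetonitrile: eight pairs out of ten stay within 1.1 kcal/mol; in 143 of the 153 ranked pairs the lower member stays the same; single reaction energies are shifted more, but less than twice as much: 0.8 kcal/mol against 0.5 kcal/mol in the median; whether the continuum model is right in itself, these counts do not say.

The rule, applied to this pair, misses by 0.4 kcal/mol, within the 1.1 kcal/mol allowed; the 1,3-dioxolan-2-yl member stays the lower member, in the gas phase and in the conductor-like model of acetonitrile.

How often such an estimate holds was counted on some computed cases of the class; for further cases it may hold less often.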